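`Clc1cc(Cl)c[n:8]c1.C[C:5]1(C(F)(F)F)[O:1][O:4]1`

Making N8-O1 and breaking O1-O4 and O1-C5: what does this take on each side of `Clc1cc(Cl)c[n:8]c1.C[C:5]1(C(F)(F)F)[O:1][O:4]1>>Clc1cc(Cl)c[n+:8]([O-:1])c1.C[C:5](C(F)(F)F)=[O:4]`, and what sits at the reacting atoms?

The step drawn here, read from left to right, is an oxidation of a pyridine at nitrogen to its N-oxide by a dioxirane.

The left side holds two molecules. One, `Clc1cc(Cl)c[n:8]c1`, is a six-membered ring of five carbons and one nitrogen, N8. A chlorine stands on each of two ring carbons, and a single ring carbon bearing hydrogen lies between those two. N8 is bonded to two ring carbons, each bearing hydrogen; it carries no formal charge and has no bond to oxygen. The other molecule, `C[C:5]1(C(F)(F)F)[O:1][O:4]1`, is a three-membered ring of C5, O1 and O4. Each of the two oxygens is bonded to the other and to C5, and C5 also bears a methyl group and a trifluoromethyl group.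

The right side again holds two molecules. In `Clc1cc(Cl)c[n+:8]([O-:1])c1`, O1 has passed from the three-membered ring to N8 and is bonded to N8 alone. That oxygen carries a formal negative charge and N8 a formal positive charge, so the new bond joins two oppositely charged atoms as drawn. The second product, `C[C:5](C(F)(F)F)=[O:4]`, is a ketone, and its three-membered ring is gone. O4-C5 rises to a double bond, and C5 now has three neighbours: O4, the methyl group and the trifluoromethyl group.

All energies are electronic energies in the gas phase; both levels are run on one set of geometries, from B3LYP-D3(BJ)/def2-SVP; by reaction energy is meant the difference between the separate, relaxed molecules of the two sides.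

The reaction energy of this step is -31.5 kcal/mol at B3LYP-D3(BJ)/def2-SVP, -25.3 kcal/mol at ωB97M-V/def2-TZVP, a shift of +6.2 kcal/mol.

Among the 36 steps counted for this class, the shift has a median of +6.8 kcal/mol, eight of ten from +6.2 kcal/mol to +7.7 kcal/mol; this step is among those counted and lies at the lower end of that span.

Given a further step of the class, add 6.8 kcal/mol to its reaction energy at B3LYP-D3(BJ)/def2-SVP to estimate the one at ωB97M-V/def2-TZVP, allowing 0.9 kcal/mol, as far as that span reaches from the median; that margin is on the change of level alone.

Worked on this step, -31.5 kcal/mol plus 6.8 kcal/mol makes -24.7 kcal/mol; the value computed at ωB97M-V/def2-TZVP is -25.3 kcal/mol; the difference, 0.6 kcal/mol, is inside the margin; taken over unchanged, the value at B3LYP-D3(BJ)/def2-SVP would lie 6.2 kcal/mol from the one at ωB97M-V/def2-TZVP.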